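Let us begin with what the forecaster could see and what it could not. It had the structures, the bonds that change, the level, the medium and the questions to answer; it had no number of the calculation. We write the step on the board: `CC[C:1]#[C:4][CH2:2][O:6][S:7]CC(=O)OC>>CC[C:1](=[C:4]=[CH2:2])[S@@:7](CC(=O)OC)=[O:6]`.

The step drawn here, read from left to right, is a [2,3]-sigmatropic rearrangement of a propargylic sulfenate to an allenyl sulfoxide.

Let us read along the chain of the reactant. C1 carries the ethyl group and is triple-bonded to C4. C4 is joined to the methylene carbon C2, C2 to O6, and O6 to S7. S7 also bears the methylene group that leads to the ester group. On the product side S7 sits on C1, O6 is doubly bound to S7, and C1, C4 and C2 make up the allene. Drawn that way, C1-S7 forms and C2-O6 breaks. C4-C2 rises to a double bond, C1-C4 drops to a double bond, and O6-S7 gains double-bond character.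

Now we follow the forecaster through its reasoning. The forecaster pictured C1, C4, C2, O6 and S7 as a ring of five atoms at the transition state. The forecaster reasoned that a large, polarizable sulfur would make the shift facile. The forecaster thought the new sulfoxide bond should be much stronger than the weak oxygen-sulfur single bond it replaces. The forecaster judged that the ester group should be a remote spectator, and that it should nudge the barrier up marginally. From these points the forecaster inferred a single figure for the barrier.

For the geometry, the forecaster expected the forming carbon-sulfur bond to stay long at the saddle point, because sulfur bonds should be long and the transition state should be loose. The breaking carbon-oxygen bond should be clearly stretched by then. The forecaster assumed that both bonds would have changed to comparable degrees, and it concluded that the transition state would be central.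

Now we turn to the calculation, and to the height of the climb. The level is ωB97M-V/def2-TZVP//B3LYP-D3(BJ)/def2-SVP in the gas phase and the energies are given in electronic energy, unless something else is named; a barrier is counted from the reactant at its lowest located minimum. In the calculation, the barrier in electronic energy above the reactant at its lowest located minimum in the gas phase, always with the saddle point and the minima on both sides as optimised at B3LYP-D3(BJ)/def2-SVP, comes to 21.5 kcal/mol at B3LYP-D3(BJ)/def2-SVP, 19.5 kcal/mol at B3LYP-D3(BJ)/6-31G(d), 29.4 kcal/mol at M06-2X/6-31G(d), 16.6 kcal/mol at PBE0-D3(BJ)/def2-TZVP and 22.7 kcal/mol at ωB97M-V/def2-TZVP.

The blind forecast of 18.0 kcal/mol for the barrier in electronic energy above the reactant at its lowest located minimum at ωB97M-V/def2-TZVP//B3LYP-D3(BJ)/def2-SVP in the gas phase came out 4.7 kcal/mol too low.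

What lies between the two ends of the step? Here we compute a -1.4 kcal/mol reaction energy in electronic energy between the separate, relaxed molecules of the two sides at ωB97M-V/def2-TZVP//B3LYP-D3(BJ)/def2-SVP in the gas phase. The path has a single stage.

We can also ask what a surrounding continuum does. Going from the gas phase to a conductor-like polarizable continuum model of acetonitrile at B3LYP-D3(BJ)/def2-SVP, in electronic energy, moves the barrier, counted from the reactant at its lowest located minimum, by 0.5 kcal/mol, which counts as about the same. Going from the gas phase to a conductor-like polarizable continuum model of toluene at B3LYP-D3(BJ)/def2-SVP, in electronic energy, moves the barrier, counted from the reactant at its lowest located minimum, by 0.3 kcal/mol, which counts as about the same.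

Let us go to the geometry, taking the sulfur side of the ring. The product end supplies the reference, a C1-S7 distance of 1.85 Å at the product end of the path, and the optimised saddle point has a C1-S7 distance of 2.33 Å at the transition state.

The forecast of 2.50 Å for C1-S7 came out 0.17 Å too long.

On the oxygen side, the path opens with a C2-O6 distance of 1.44 Å at the reactant end of the path and arrives at a C2-O6 distance of 2.05 Å at the transition state.

The forecast of 1.98 Å for C2-O6 came out 0.07 Å too short, which counts as a hit.

Distances are one measure, and we now want the electronic one as well. The charges are IAO charges and the bond orders are of Wiberg's kind, in the IAO basis, at B3LYP-D3(BJ)/def2-SVP. Around the ring, the saddle point has a C4-C2 bond order of 1.51 at the transition state, an O6-S7 bond order of 1.19 and a C1-C4 bond order of 2.26.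

Let us look at the atoms on the board. For sulfur we have a charge of 0.35 e on S7 at the reactant end of the path, set beside a charge of 0.72 e on S7 at the transition state. For its oxygen we have a charge of -0.50 e on O6 at the reactant end of the path, set beside a charge of -0.68 e on O6 at the transition state. The methylene carbon has a charge of -0.05 e on C2 at the reactant end of the path, set beside a charge of -0.17 e on C2 at the transition state. The carbon that receives sulfur has a charge of -0.02 e on C1 at the reactant end of the path, set beside a charge of -0.06 e on C1 at the transition state.

That leaves the two drawn bonds and the look of the saddle point. The computed structure has a C1-S7 bond order of 0.39 and a C2-O6 bond order of 0.36. How far along does that put them? C1-S7 has made 48% of its change in bond order, and C2-O6 has made 62% of its change in bond order. On average the two forming and breaking bonds stand at 55% of their change in bond order.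

The blind forecast that the transition state would be central holds: the saddle point is central.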